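What barrier and what transition state belong to the step `COC(=O)C[N+:3](=[CH2:8])[O-:2].C/[CH:4]=[CH:6]\C(F)(F)F>>COC(=O)C[N:3]1[CH2:8][C@@H:4](C)[C@@H:6](C(F)(F)F)[O:2]1`?

The forecaster had the structures, the bonds that change, the level and the medium in front of it; it had none of the calculation's numbers. As drawn, from left to right, this step is a 1,3-dipolar cycloaddition of a nitrone to an alkene. Partner A is `[CH2:8]=[N+:3]([O-:2])CC(=O)OC`, which bears O2, N3 and C8, and partner B is `C/[CH:4]=[CH:6]\C(F)(F)F`, which bears C4 and C6.

In partner A, N3 carries a formal positive charge and is bonded to three neighbours: the methylene end C8 by a double bond, O2, which bears a formal negative charge, and a methylene group that leads to the ester group. In partner B, the double bond joins C4, which bears a methyl group, to C6, which bears the trifluoromethyl group, and these two groups stand cis. As drawn, two bonds form, C8-C4 and O2-C6, so a ring of five atoms closes through O2, N3, C8, C4 and C6. C8-N3 drops to a single bond, and C4-C6 drops to a single bond. In the product, N3 and O2 sit side by side in the ring and carry no formal charge. The ester side chain stays on N3, the methyl group on C4 and the trifluoromethyl group on C6.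

The forecaster reasoned that the trifluoromethyl group would lower the frontier orbital energies of the alkene and speed the addition. It thought that the two cis groups would get in the way of the approach. The forecaster judged the barrier by setting these two effects against each other. The forecaster mistakenly assumed that C8 would act as the nucleophilic end toward an electron-poor alkene; in a nitrone that end is the oxygen. On that assumption, the forecaster reasoned that C6 would develop negative character and pair with the oxygen end of partner A. It expected C8-C4 to be the shorter forming bond at the transition state. It expected O2-C6 to be the longer one. The forecaster argued that the step would be strongly exothermic with two pi bonds traded for two sigma bonds. It concluded that the transition state should be early and that both forming bonds should still be long there.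

The answer begins with the geometry. The optimised saddle point has C8-C4 at 2.13 Å at the transition state. The forecast of 2.18 Å for C8-C4 came out 0.05 Å too long, which counts as a hit. For the carbon-oxygen bond that closes the ring, the same structure has O2-C6 at 2.16 Å. The forecast of 2.40 Å for O2-C6 came out 0.24 Å too long. The finished ring has C8-C4 at 1.55 Å at the product end of the path and O2-C6 at 1.43 Å.

The next question needs a measure of bonding: charges are IAO charges and bond orders are Wiberg bond orders in the IAO basis, at B3LYP-D3(BJ)/def2-SVP. The new bonds appear with C8-C4 with a bond order of 0.42 at the transition state and O2-C6 with a bond order of 0.32. The bonds already present in the partners stand with C8-N3 with a bond order of 1.35, C4-C6 with a bond order of 1.48 and N3-O2 with a bond order of 1.24. Along the path the bonds change in one stage. C8-C4 stands at 42% of its change in bond order at the transition state, and O2-C6 stands at 32% of its change in bond order. The two forming bonds have made 37% of their change in bond order on average, with a synchronicity of 0.87 at the transition state. The blind forecast that the transition state would be early holds: this is an early transition state.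

That leaves the energy. The level is ωB97M-V/def2-TZVP//B3LYP-D3(BJ)/def2-SVP in the gas phase, the energies are given in electronic energy and a barrier is counted from the separated molecules, unless something else is named. Between the two ends of the step lies a -37.7 kcal/mol reaction energy between the separate, relaxed molecules of the two sides, in electronic energy at ωB97M-V/def2-TZVP//B3LYP-D3(BJ)/def2-SVP in the gas phase. The climb to the saddle point can be taken apart into the cost of distorting each partner and the attraction between them. The 14.1 kcal/mol of electronic energy to distort partner A, the 10.1 kcal/mol of electronic energy to distort partner B and the electronic interaction energy of -20.0 kcal/mol between them add up to the barrier of 4.2 kcal/mol in electronic energy above the separated molecules at B3LYP-D3(BJ)/def2-SVP in the gas phase. A surrounding medium enters next. Going from the gas phase to a conductor-like polarizable continuum model of toluene at B3LYP-D3(BJ)/def2-SVP, in electronic energy, raises the barrier, counted from the separated molecules, by 2.2 kcal/mol. Going from the gas phase to a conductor-like polarizable continuum model of acetonitrile at B3LYP-D3(BJ)/def2-SVP, in electronic energy, raises the barrier, counted from the separated molecules, by 4.1 kcal/mol. The last matter is the spread across methods. On the geometries optimised at B3LYP-D3(BJ)/def2-SVP, the saddle point's and those of the minima on both sides, the barrier in electronic energy above the separated molecules in the gas phase comes to 4.2 kcal/mol at B3LYP-D3(BJ)/def2-SVP, 11.2 kcal/mol at B3LYP-D3(BJ)/def2-TZVP, 12.2 kcal/mol at M06-2X/def2-TZVP, 3.0 kcal/mol at PBE0-D3(BJ)/def2-SVP and 11.5 kcal/mol at ωB97M-V/def2-TZVP. The blind forecast of 15.5 kcal/mol for the barrier in electronic energy above the separated molecules at ωB97M-V/def2-TZVP//B3LYP-D3(BJ)/def2-SVP in the gas phase came out 4.0 kcal/mol too high.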